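I begin with what is drawn. `c1c(ccc(c1)OC)/[CH:8]=[CH:6]/C(c1cc(c2cc(OC)ccn12)C(=O)OCC)=O.[cH:1]1[cH:9][cH:3]o[cH:5]1>>[C@H:3]12[CH:9]=[CH:1][C@H:5]([C@H:6](C(=O)c3n4ccc(cc4c(c3)C(=O)OCC)OC)[C@H:8]1c1ccc(cc1)OC)O2`. On the left stand two molecules, the substrate and the furan. The substrate has a ketone carbonyl on C6. C6 is double-bonded to C8, and C8 carries the methoxyphenyl ring. In the furan, C3 and C5 are the carbons bonded to the ring oxygen, and C9 and C1 are the two carbons between them. On the right, C8-C3 and C6-C5 are new bonds, and the oxygen bridges C3 and C5. C6-C8 becomes single. C9-C1 rises to a double bond. In kind, the step is a Diels-Alder reaction.

Now the blind view. The forecaster was shown the structures, the changing bonds, the method and what was asked, and no number. The forecaster reasoned that the furan is a poor diene because it must give up the stabilisation of its ring. The forecaster thought the double bond of the substrate would lose conjugation as well. It expected the methoxyphenyl ring and the indolizine to push density into the enone. It reasoned that both would weaken the enone as an electrophile and should raise the barrier. Against that, the forecaster argued that an electronic energy counted from separated molecules would carry no entropy penalty. It also thought that contact between the large substrate and the furan would lower the apparent barrier. The forecaster concluded on one value for the barrier.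

Next the forecaster reasoned that the ketone polarises the alkene and makes C8 the electrophilic end. It expected C3 to attack C8 and leave enolate character on C6. C8-C3 should be the shorter forming bond and C6-C5 the longer one. It thought the methoxyphenyl ring would reduce the polarisation and keep that difference moderate. The forecaster concluded on a length for each of these bonds.

Now I turn to the calculation. OrbMol v2 (a neural network potential) yielded both geometries and energies. The potential approximates ωB97M-V/def2-TZVPD. A small network taught on related steps at the potential's target DFT level corrected geometries and energies alike. Gas-phase electronic energy is meant, measured from the isolated molecules. For the overall step I have a -9.8 kcal/mol reaction energy, between the separate, relaxed molecules of the two sides. What I want is the height of the saddle point. The climb comes out as a 19.7 kcal/mol barrier. The blind guess of 18.0 kcal/mol for the barrier was 1.7 kcal/mol too low. A single initial conformer underlies the barrier.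

Now the bonds at the transition state. GFN2-xTB provided the Wiberg bond orders and the charges. The forming bonds show C8-C3 with a bond order of 0.42 at the transition state and C6-C5 with a bond order of 0.32. The alkene carbons of the substrate have C6-C8 with a bond order of 1.36. Inside the furan ring I read C3-C9 with a bond order of 1.28, C9-C1 with a bond order of 1.56 and C1-C5 with a bond order of 1.31. Where has the charge gone? The substrate has taken up electron density at the saddle point, and the furan has given up electron density at the saddle point.

I commit to those and move to distances. In the product I read C8-C3 measuring 1.56 Å at the end of the path and C6-C5 measuring 1.57 Å at the path's product end. Now the saddle point again, and C8-C3. The optimised structure shows a C8-C3 length of 2.02 Å at the transition state. The forecast of 2.05 Å for C8-C3 lay 0.03 Å too long. One distance remains. The computed geometry has C6-C5 of length 2.19 Å in the transition state. The guess of 2.45 Å for C6-C5 was 0.26 Å too long. The carbonyl group on the alkene lies under the diene (endo), and the other approach is not told here.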